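`C=[C:2]([OH:3])/[CH:8]=[C:1](\N)O`

The reactant carries a hydroxyl group, O3, on C2, and an amino group and a second hydroxyl group on C1, with the carbon C8, which bears one hydrogen, joining the two: `C=[C:2]([OH:3])/[CH:8]=[C:1](\N)O>>C=[C:2]=[CH:8][C:1](N)(O)[OH:3]`. In this step a carbon-oxygen bond forms, a carbon-oxygen bond breaks, a carbon-carbon single bond becomes a double bond and a carbon-carbon double bond becomes a single bond; the steps of its class, steps that start from one molecule, taken from two public data sets and computed anew, all share this pattern of bonds between the same elements. Membership goes by the changing bonds and by which of them share an atom, not by what else the molecule bears; the largest member has 10 non-hydrogen atoms. The reactant is an open chain of four carbons, and every carbon of that chain is doubly bonded. One double bond joins C2 to an unlabelled methylene end, the other joins C8 to C1, and the single bond C2-C8 stands between them. Neither C1 nor C2 bears a hydrogen, and C8 is the one reacting carbon that does. O3 and C1 stand three bonds apart in the reactant, along the path O3, C2, C8, C1. Reactant and product are isomers. The C2-O3 bond breaks and the new C1-O3 bond forms. C1-C8 drops to a single bond, and C2-C8 rises to a double bond. At the saddle point C1, O3, C2 and C8 form a ring of four atoms. The product is an allene: C2 now carries two double bonds and has lost its oxygen, and C1 is a saturated carbon with the amino group, two hydroxyl groups and C8 on it. Measured from the minimum at the reactant end of the path, the two barriers share one level, B3LYP-D3(BJ)/def2-SVP in the gas phase, which also gave geometries and harmonic frequencies; in this class one molecule passes through the saddle point. Vibrations keep half a quantum each even at absolute zero: the zero-point energy; its change on the way to the saddle point goes into the barrier. This step's barrier goes from 69.0 kcal/mol in electronic energy to 66.2 kcal/mol with zero-point energy: by -2.8 kcal/mol. Among 284 steps of this class the correction runs from -3.2 kcal/mol to -1.6 kcal/mol in four cases of five, with -2.5 kcal/mol as its median; the step told here lies inside that range. Taking 2.5 kcal/mol off the electronic barrier of each of these steps gave the one with zero-point energy to within 0.9 kcal/mol in at least four cases in five: the margin to keep. Checked on this step itself: 66.5 kcal/mol from the rule, 66.2 kcal/mol from the calculation, a distance of 0.3 kcal/mol, inside the margin.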